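`CO[C:4](=[O:5])[CH-:3][N+:8]#[C:6]c1ccc(F)cc1>>CO[c:4]1[o:5][c:6](-c2ccc(F)cc2)[n:8][cH:3]1`

`CO[C:4](=[O:5])[CH-:3][N+:8]#[C:6]c1ccco1>>CO[c:4]1[o:5][c:6](-c2ccco2)[n:8][cH:3]1`

As drawn, from left to right, either reaction is a ring closure of a C-acyl nitrile ylide to an oxazole.

Same in the 4-fluorophenyl member and the 2-furyl member: each reactant is an open chain built around C3, N8 and C6. C3 carries one hydrogen and the formal minus charge. It is bonded to the ester carbon C4, which holds the carbonyl oxygen O5 and a methoxy group. C3 is also bonded to N8, which carries the formal plus charge and is triple-bonded to C6.

The bond changes are the same in both. O5 reaches over to C6, and C6-O5 closes as the new bond; no bond breaks as drawn. C4-O5 drops to a single bond, C3-C4 rises to a double bond, and C6-N8 goes from triple to double.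

The changed group sits directly on C6, an atom of the new bond. The 4-fluorophenyl member has a benzene ring with fluorine opposite the point of attachment. The 2-furyl member has a furan ring joined through the carbon next to its ring oxygen.

Each product is an oxazole: C3, C4, O5, C6 and N8 make up the five-membered ring, with hydrogen on C3, the methoxy group on C4, and the changed group on C6, between O5 and N8.

Each structure is optimised at B3LYP-D3(BJ)/def2-SVP, and the harmonic frequencies are computed on it at the same level; a barrier means, for both members, the height above the reactant at its lowest located minimum; a gap is called only where it is larger than 1.0 kcal/mol; the level B3LYP-D3(BJ)/def2-SVP and the gas phase apply to every barrier here; 298.15 K and 1 atm, ideal gas, are the conditions of the free energies.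

In electronic energy, the 4-fluorophenyl member has a barrier of 7.1 kcal/mol and the 2-furyl member one of 8.8 kcal/mol; the gap is 1.7 kcal/mol, and the lower barrier is the 4-fluorophenyl member's.

In free energy the calculation gives 7.9 kcal/mol for the 4-fluorophenyl member and 9.8 kcal/mol for the 2-furyl member; the 4-fluorophenyl member's is the lower by 1.9 kcal/mol.

Between electronic energy and free energy the two barriers move by +0.8 kcal/mol (the 4-fluorophenyl member) and +1.0 kcal/mol (the 2-furyl member): the gap (the 2-furyl member's barrier less the 4-fluorophenyl member's) goes from +1.7 kcal/mol to +1.9 kcal/mol and so moves by 0.2 kcal/mol.

Over 39 counted pairs, made of 40 reactions of this class, by size, the median move is 0.8 kcal/mol for a barrier and 0.4 kcal/mol for a gap, and eight gaps of ten move by 0.9 kcal/mol or less; of the 22 pairs whose gap is called in electronic energy, the order in free energy is the same in 16, the reverse in none and too close to call in 6; this pair is among those counted.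

Where a further pair of the class comes in, what the gap is in electronic energy serves as the estimate in free energy, and eight of ten stay within 0.9 kcal/mol of that; a single barrier is another matter: its median move, 0.8 kcal/mol, is at least twice the gap's, 0.4 kcal/mol; none of these numbers says how accurate the harmonic treatment is.

Here the gap moves by 0.2 kcal/mol, which is within the allowance of 0.9 kcal/mol; the pair's order holds: the 4-fluorophenyl member has the lower barrier in electronic energy and in free energy.

How often such an estimate holds was counted on some computed cases of the class; for further cases it may hold less often.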